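Bonds to make and break, labels straight off the drawing: `FC(F)[C:2]#[N+:8][S-:6].CC[CH:1]=[C:3](C)C>>CC[C@@H:1]1[S:6][N:8]=[C:2](C(F)F)[C:3]1(C)C`. As drawn, from left to right, this step is a 1,3-dipolar cycloaddition of a nitrile sulfide to an alkene. Two bonds form here, C2-C3 and S6-C1. Nothing breaks outright as drawn: C2-N8 drops from a triple to a double bond, and C3-C1 drops from a double to a single bond.

Now the partners. One is `FC(F)[C:2]#[N+:8][S-:6]`, a chain of three atoms in the order C2, N8, S6. C2 is triple-bonded to N8, N8 carries the formal positive charge, and S6, at the end of the chain, carries the formal negative charge. The one other substituent on C2 is a difluoromethyl group, whose carbon has two fluorines and one hydrogen. The new bonds land on the two ends of the chain, C2 and S6; N8 in the middle takes none.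

The other partner is `CC[CH:1]=[C:3](C)C`, an alkene, and C3-C1 is its double bond. C1 carries one hydrogen and an ethyl group. C3 carries two methyl groups and no hydrogen. The pairing as drawn puts C2 on the dimethyl end of the alkene and S6 on the ethyl-bearing end.

The product, `CC[C@@H:1]1[S:6][N:8]=[C:2](C(F)F)[C:3]1(C)C`, is a neutral five-membered ring made of S6, N8, C2, C3 and C1, with no formal charges left. New in it: C1 now bears S6 and is a stereocentre, drawn as one configuration, and C3 now bears four carbons.

Counted from the complex of the two partners: electronic energies, gas phase, geometries from B3LYP-D3(BJ)/def2-SVP throughout. Counted from the separated molecules this step's barrier at B3LYP-D3(BJ)/def2-SVP is 1.5 kcal/mol: the two first bind to a complex 8.7 kcal/mol below them, and it is from that complex that the climb to the saddle point starts; so the barriers here count from it. The depth of the complex is no sharp number here: in a double-zeta basis close partners borrow each other's basis functions, and that lowers both the complex and the transition state by a few kcal/mol against the separated molecules. The barrier of this step: 10.2 kcal/mol at B3LYP-D3(BJ)/def2-SVP; 13.7 kcal/mol at ωB97M-V/def2-TZVP; the move, +3.5 kcal/mol. For that change the class's median is +2.8 kcal/mol over 667 steps computed alike; eight of ten lie between +1.7 kcal/mol and +4.0 kcal/mol; this step lies inside that span. What to allow for on a next step of this class computed alike: 1.2 kcal/mol around the barrier at B3LYP-D3(BJ)/def2-SVP with the class's median added, as in eight of ten or more of these steps. This step's own sum, 13.0 kcal/mol, misses its barrier at ωB97M-V/def2-TZVP by 0.7 kcal/mol: within the allowance; with nothing added the two barriers lie 3.5 kcal/mol apart; this step is one of the 667 steps counted.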